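The forecaster saw only the drawn structures, the list of bonds that change, the level of theory and the medium; no energy, length or bond order of the calculation was at hand. The step is `[H]/[N:1]=[N:7]\C.C[NH:2][CH2:3][NH2:8]>>[NH:8]=[CH2:3].C[N:7]([NH2:1])[NH:2]C`. To name the molecules, partner A is `C[NH:2][CH2:3][NH2:8]`, which bears N2, C3, H8 and N8, and partner B is `[H]/[N:1]=[N:7]\C`, which bears N1 and N7. Read off the drawing, H8 leaves N8 and is bonded to N1 in the product, while the methylamino nitrogen N2 leaves C3 and is bonded to N7. Two bonds form and two break, while N1-N7 drops from a double to a single bond and C3-N8 rises from a single to a double bond. One product is `[CH2:3]=[NH:8]`, which keeps C3 and N8. The other product is `C[NH:2][N:7](C)[NH2:1]`, a chain of three nitrogen atoms. The reacting atoms N1, N7, N2, C3, N8 and H8 close a ring of six atoms at the transition state.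

The forecaster pictured this ring as a group transfer of the ene type, in which all four bond changes should be coupled in a single event. The forecaster reasoned that the step gives up a carbon-nitrogen single bond and the pi part of the nitrogen-nitrogen double bond for a weak new nitrogen-nitrogen single bond. The forecaster thought that lone pair repulsion weakens this bond, so the products were expected to lie above the reactants in energy. The forecaster inferred that the transition state would be late. The breaking carbon-nitrogen bond was expected to be well stretched there, and the forming nitrogen-nitrogen bond was expected to be the somewhat shorter of the two. For the barrier, the forecaster assumed a considerable intrinsic cost for transfers onto such a nitrogen-nitrogen double bond, and it reasoned that the unfavourable energy balance would add to that cost. The methyl group on N7 was expected to raise the barrier slightly, while the methyl group on N2 was expected to offset this in part.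

The geometry comes before the energies. The optimised saddle point has N2-N7 measuring 1.80 Å at the transition state, against N2-N7 measuring 1.42 Å at the product end of the path. The blind forecast of 1.97 Å for N2-N7 at the transition state was 0.17 Å too long. The bond that releases the methylamino group starts with C3-N2 measuring 1.48 Å at the reactant end of the path, and the saddle point shows C3-N2 measuring 1.71 Å at the transition state. On this second distance, the forecast of 2.02 Å for C3-N2 was 0.31 Å too long. The hydrogen in transit is found with N8-H8 measuring 1.48 Å and H8-N1 measuring 1.16 Å.

How far each bond has come is a question of bond orders; by bond order is meant the Wiberg bond order in the IAO basis, by charge the IAO charge, at B3LYP-D3(BJ)/def2-SVP. In the hydrogen transfer, N8-H8 stands at 67% of its change in bond order at the transition state, and H8-N1 stands at 66% of its change in bond order. Between the heavy atoms, N2-N7 stands at 60% of its change in bond order, whereas C3-N2 stands at 33% of its change in bond order. Over the set, the four forming and breaking bonds have made 57% of their change in bond order on average. The calculation also yields a synchronicity of 0.86 at the transition state, and the path runs in one stage. As to where the saddle point lies on the path, the blind forecast that the transition state would be late does not hold: the transition state is central.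

The height of the barrier is the remaining question. By convention, energies are given in electronic energy at ωB97M-V/def2-TZVP//B3LYP-D3(BJ)/def2-SVP in the gas phase, unless something else is named, and a barrier is counted from the complex of the two partners. The two ends of the path are separated by a reaction energy in electronic energy between the minima at the two ends of the path at ωB97M-V/def2-TZVP//B3LYP-D3(BJ)/def2-SVP in the gas phase that comes to 21.2 kcal/mol. With the geometries fixed, one functional returns a barrier of 58.0 kcal/mol in electronic energy above the complex of the two partners at M06-2X/def2-TZVP//B3LYP-D3(BJ)/def2-SVP in the gas phase. The reference level has a barrier of 59.8 kcal/mol in electronic energy above the complex of the two partners at ωB97M-V/def2-TZVP//B3LYP-D3(BJ)/def2-SVP in the gas phase. The blind forecast of 36.0 kcal/mol for the barrier in electronic energy above the complex of the two partners at ωB97M-V/def2-TZVP//B3LYP-D3(BJ)/def2-SVP in the gas phase was 23.8 kcal/mol too low.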